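Two bonds have to be made in `CC/[CH:2]=[N+:5](/C)[O-:6].C[C:7](C=O)=[CH2:3]>>CC[C@@H:2]1[N:5](C)[O:6][CH2:3][C@@:7]1(C)C=O`: C2-C7 and O6-C3. In the same step C2-N5 drops to a single bond, and C7-C3 drops to a single bond. The step drawn here, read from left to right, is a 1,3-dipolar cycloaddition of a nitrone to an alkene. On the left, C2 carries an ethyl group and a hydrogen, N5 carries a methyl group and the formal positive charge, and O6 carries the formal negative charge. The second partner has a methyl group and a formyl group on C7, while C3 is a methylene end. On the right, both formal charges are gone, and the drawn molecule contains a ring of five atoms: C2, N5, O6, C3 and C7. C2 and C7 each end up with four different substituents. The transition state treated here is endo, with the formyl group s-cis to the reacting C7-C3 double bond.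

Several questions are open. How high is this saddle point? From which starting point is that height counted? What becomes of the number when the structures stay as they are and the level of theory changes? And where does the step lead?

To put a number on the height, unless the sentence names something else, read every energy as electronic energy at ωB97M-V/def2-TZVP on geometries from B3LYP-D3(BJ)/def2-SVP in the gas phase and every barrier as measured from the separated molecules. The calculation finds a barrier of 12.5 kcal/mol in electronic energy above the separated molecules at ωB97M-V/def2-TZVP//B3LYP-D3(BJ)/def2-SVP in the gas phase. Two partners offer a second starting point, though: the complex that they form at the reactant end of the path. The same saddle point also carries a barrier of 15.9 kcal/mol in electronic energy above the complex of the two partners at ωB97M-V/def2-TZVP//B3LYP-D3(BJ)/def2-SVP in the gas phase. The distance between the two starting points is a quantity of its own. Counted from the complex of the two partners the barrier in electronic energy at B3LYP-D3(BJ)/def2-SVP in the gas phase is 6.6 kcal/mol higher than counted from the separated molecules. One caution: in a basis of this size each partner borrows the other's basis functions once the two are close, which lowers the complex and the transition state by a few kcal/mol against the separated molecules (basis-set superposition). The next question concerns the level of theory, with the saddle point itself unchanged.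

Side by side, keeping the structures of the saddle point and of the minima on both sides as B3LYP-D3(BJ)/def2-SVP gave them, the barrier in electronic energy above the separated molecules in the gas phase is 7.2 kcal/mol at B3LYP-D3(BJ)/def2-SVP, 7.2 kcal/mol at M06-2X/6-31G(d), 8.7 kcal/mol at ωB97X-D/def2-SVP, 14.3 kcal/mol at ωB97X-D/def2-TZVP and 12.5 kcal/mol at ωB97M-V/def2-TZVP. Each of three levels can then be set against the level that produced the geometries. The first comparison is this: set against B3LYP-D3(BJ)/def2-SVP, M06-2X/6-31G(d)//B3LYP-D3(BJ)/def2-SVP moves the barrier, counted from the separated molecules, by 0.0 kcal/mol: the two values count as about the same; both barriers are in electronic energy in the gas phase. In the second, set against B3LYP-D3(BJ)/def2-SVP, ωB97X-D/def2-SVP//B3LYP-D3(BJ)/def2-SVP raises the barrier, counted from the separated molecules, by 1.5 kcal/mol; both barriers are in electronic energy in the gas phase. In the third, set against B3LYP-D3(BJ)/def2-SVP, ωB97X-D/def2-TZVP//B3LYP-D3(BJ)/def2-SVP raises the barrier, counted from the separated molecules, by 7.1 kcal/mol; both barriers are in electronic energy in the gas phase.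

The path ends at the ring of `CC[C@@H]1N(C)OC[C@@]1(C)C=O`, and two numbers describe that end. The geometry level gives a reaction energy that comes to -14.1 kcal/mol in electronic energy between the minima at the two ends of the path at B3LYP-D3(BJ)/def2-SVP in the gas phase. The home level gives a reaction energy that comes to -21.5 kcal/mol in electronic energy between the minima at the two ends of the path at ωB97M-V/def2-TZVP//B3LYP-D3(BJ)/def2-SVP in the gas phase.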